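The question is how the ketene `O=[C:8]=[CH:4]Cl` and the aldehyde `[O:3]=[CH:2]CC(F)F` turn into the ring compound `O=C1O[C@@H](CC(F)F)[C@@H]1Cl`, and how high the barrier on that path is.

The reactant end of the path holds the two molecules as drawn. In the ketene, C8 carries a terminal oxygen and a double bond to C4, and C4 carries a chlorine and one hydrogen. In the aldehyde, C2 has a double bond to O3, one hydrogen, and a chain made of a methylene group and a carbon with two fluorines. The product has a four-membered ring of three carbons and one oxygen.

With labels, the reaction is `O=[C:8]=[CH:4]Cl.FC(F)C[CH:2]=[O:3]>>O=[C:8]1[C@@H:4](Cl)[C@H:2](CC(F)F)[O:3]1`. Reading the labels across the arrow, C4-C2 forms and C8-O3 forms, so two bonds are new. C4-C8 drops to a single bond, and C2-O3 drops to a single bond. In the ring, C8 keeps its outer oxygen, C4 keeps the chlorine, and C2 keeps the chain. None of the bonds to chlorine or fluorine is among those that change.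

Three things are open. How high is the barrier? Where along the path does the transition state lie? And do the two new bonds change together or one after the other?

Barriers are counted from the complex of the two partners; unless something else is named they are given in electronic energy, in the gas phase, at B3LYP-D3(BJ)/def2-SVP. Also, the charges are IAO charges and the bond orders are of Wiberg's kind, in the IAO basis.

The atoms to watch near the reactant end are the two pairs that end up joined. In the calculation, at 3% of the stretch of the path in which the bonds change the electronic energy at B3LYP-D3(BJ)/def2-SVP in the gas phase is 9.7 kcal/mol above the complex of the two partners, with C4-C2 at 2.65 Å (bond order 0.05), C8-O3 at 2.26 Å (0.08).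

Next comes the top of the climb, the saddle point of this path. The transition state comes at 31% of the stretch of the path in which the bonds change. The optimised saddle point carries a barrier in electronic energy above the complex of the two partners at B3LYP-D3(BJ)/def2-SVP in the gas phase that comes to 18.6 kcal/mol. The second figure for the same climb is a barrier in electronic energy above the complex of the two partners at ωB97M-V/def2-TZVP//B3LYP-D3(BJ)/def2-SVP in the gas phase that comes to 21.2 kcal/mol. Judged by how far the bond changes have come, the transition state is early.

What remains open is the sequence of the two new bonds. C4-C2 is half changed at 44% of the stretch of the path in which the bonds change, and C8-O3 is half changed at 36% of that stretch. The path runs in one stage.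

The last thing to look at is the ring at the product end of the path. At 98% of the stretch of the path in which the bonds change the electronic energy at B3LYP-D3(BJ)/def2-SVP in the gas phase is 16.1 kcal/mol below the complex of the two partners, with C4-C2 at 1.62 Å (bond order 0.93), C8-O3 at 1.39 Å (0.97).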